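Given the reaction `CC(C)[C:5](=[O:6])[CH:7]=[C:4]=[O:8].C1C[C:2](=[O:9])C1>>CC(C)[C:5]1=[CH:7][C:4](=[O:8])[O:9][C:2]2(CCC2)[O:6]1`, the forecaster judged C4, the central carbon of the ketene with its two cumulated double bonds, to be the most electrophilic site in the whole system.

The step drawn here, read from left to right, is a [4+2] cycloaddition of an alpha-oxoketene with a carbonyl compound to a 1,3-dioxin-4-one.

Partner A is `CC(C)[C:5](=[O:6])[CH:7]=[C:4]=[O:8]`, which bears C4, C5, O6, C7 and O8, and partner B is `[O:9]=[C:2]1CCC1`, which bears C2 and O9.

Start with what the drawing alone tells a chemist. Two bonds form, O6-C2 and C4-O9. The product is a six-membered ring holding two oxygens, joined in spiro fashion to the four-membered ring of the ketone. The ketone brings C2 and O9 into the new ring, and the other molecule brings O6, C5, C7 and C4. The isopropyl group stands on C5, and O8 stays on C4 as the carbonyl oxygen of the ring. Along the way C5-C7 rises to a double bond, O6-C5 drops to a single bond, C7-C4 drops to a single bond, and C2-O9 drops to a single bond.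

The forecaster reasoned that O9 would be a modest nucleophile, so the C4-O9 contact should lead. The forecaster argued that O6 would add to C2 less eagerly, so that bond should lag. One would therefore expect a fairly short C4-O9 contact at the transition state and a much longer O6-C2 one. The forecaster also reasoned that the four-membered ring would welcome C2 turning tetrahedral, and that this should bring the barrier down somewhat. With one bond well along and the other only beginning, the forecaster concluded that the overall position of the transition state would be central.

Now to the calculation. For all that comes next, the level is ωB97M-V/def2-TZVP//B3LYP-D3(BJ)/def2-SVP in the gas phase and the energies are given in electronic energy, unless something else is named; a barrier is counted from the separated molecules.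

How high is the pass between the two molecules and the product? A first figure is a barrier in electronic energy above the separated molecules at M06-2X/6-311+G(d,p)//B3LYP-D3(BJ)/def2-SVP in the gas phase that comes to 4.0 kcal/mol. The second figure is a barrier in electronic energy above the separated molecules at ωB97M-V/def2-TZVP//B3LYP-D3(BJ)/def2-SVP in the gas phase that comes to 2.9 kcal/mol. The blind forecast of 16.0 kcal/mol for the barrier in electronic energy above the separated molecules at ωB97M-V/def2-TZVP//B3LYP-D3(BJ)/def2-SVP in the gas phase lies 13.1 kcal/mol over the calculated value.

Over the whole step, the calculation has a -30.4 kcal/mol reaction energy in electronic energy between the separate, relaxed molecules of the two sides at ωB97M-V/def2-TZVP//B3LYP-D3(BJ)/def2-SVP in the gas phase.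

Next comes the saddle point itself, which carries a single imaginary frequency of 160i cm-1. Take the ketene carbon and the ketone oxygen: the optimised structure has C4-O9 measuring 1.94 Å at the transition state. The forecast of 1.85 Å for C4-O9 is 0.09 Å shorter than the calculated value and counts as a hit. The other side of the ring shows O6-C2 measuring 2.23 Å. The forecast of 2.35 Å for O6-C2 is 0.12 Å longer than the calculated value and counts as a hit. For scale, the finished ring has C4-O9 measuring 1.38 Å at the product end of the path and O6-C2 measuring 1.43 Å.

Charges are IAO charges and bond orders are Wiberg bond orders in the IAO basis, at B3LYP-D3(BJ)/def2-SVP.

How far have the bonds come at the saddle point? The new contacts show a bond order of 0.15 for O6-C2 at the transition state and a bond order of 0.30 for C4-O9. The chain of partner A shows a bond order of 1.21 for C5-C7, a bond order of 1.63 for O6-C5 and a bond order of 1.44 for C7-C4. The carbonyl of partner B shows a bond order of 1.66 for C2-O9.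

Among the frontier orbitals of the two molecules, the gap from the HOMO of partner A to the LUMO of partner B at B3LYP-D3(BJ)/def2-SVP, 6.1 eV, is larger than the gap from the HOMO of partner B to the LUMO of partner A at B3LYP-D3(BJ)/def2-SVP, 5.2 eV. As for charge between the partners, partner B has given up 0.13 e of charge at the transition state, and partner A has taken up 0.13 e of charge at the transition state.

Put as progress along the path, O6-C2 stands at 16% of its change in bond order at the transition state, and C4-O9 stands at 31% of its change in bond order. On average the two forming bonds stand at 23% of their change in bond order. The blind forecast that the transition state would be central does not hold: the transition state is early.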